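Bonds to make and bonds to break, by label, come straight off `[CH:6]#[N+:2][NH-:1].C/[CH:4]=[CH:9]/C=O>>C[C@H:4]1[CH:6]=[N:2][NH:1][C@@H:9]1C=O`. The step drawn here, read from left to right, is a 1,3-dipolar cycloaddition of a nitrile imine to an alkene. To make: C6-C4 and N1-C9, the two new bonds. To break: nothing outright, as every pair of atoms bonded in the reactants stays bonded in the product. As drawn, two bonds change order instead: C6-N2 drops from a triple to a double bond, and C4-C9 drops to a single bond.

Now the molecules. `[CH:6]#[N+:2][NH-:1]` is a chain of three heavy atoms: C6, N2, N1. C6 is a terminal carbon with one hydrogen, triple-bonded to N2. N2 carries the formal plus charge, bears no hydrogen and has a single bond to N1. N1 carries the formal minus charge and one hydrogen. This molecule has no substituent beyond those two hydrogens.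

The other molecule, `C/[CH:4]=[CH:9]/C=O`, is a four-carbon aldehyde with a double bond between C4 and C9, drawn trans. C4 bears a methyl group and one hydrogen. C9 bears one hydrogen and the formyl group, and the carbon and oxygen of that group stay outside the list of changing bonds. The two alkene carbons carry different groups, so the pairing needs stating: the carbon end C6 goes to the methyl-bearing C4, and the nitrogen end N1 goes to the formyl-bearing C9.

The product, `C[C@H:4]1[CH:6]=[N:2][NH:1][C@@H:9]1C=O`, has a new five-membered ring of C4, C6, N2, N1 and C9, and the formal charges are gone. C6 keeps its hydrogen and now has its double bond to N2, N1 keeps its hydrogen, and C4 and C9 are now stereocentres, bearing the methyl and formyl groups.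

Barriers from the complex of the two partners, in electronic energy, in the gas phase, on geometries optimised at B3LYP-D3(BJ)/def2-SVP. From the separated molecules this step's barrier at B3LYP-D3(BJ)/def2-SVP reads 1.3 kcal/mol; they first bind to a complex 7.5 kcal/mol below them, and from that complex the barriers here are counted. One caution: in a basis of this size each partner borrows the other's basis functions once the two are close, which lowers the complex and the transition state by a few kcal/mol against the separated molecules (basis-set superposition). The barrier of this step: 8.8 kcal/mol at B3LYP-D3(BJ)/def2-SVP; 9.0 kcal/mol at B3LYP-D3(BJ)/def2-TZVP; the move, +0.2 kcal/mol. Among the 285 steps of its class computed alike the median move is +0.7 kcal/mol; between +0.1 kcal/mol and +1.5 kcal/mol lie eight of ten: this step lies inside that span. In eight of ten or more of these steps the class's median, added to the barrier at B3LYP-D3(BJ)/def2-SVP, gave the barrier at B3LYP-D3(BJ)/def2-TZVP to within 0.8 kcal/mol: on a next step of the class computed alike allow for that much. This step's own sum, 9.5 kcal/mol, misses its barrier at B3LYP-D3(BJ)/def2-TZVP by 0.5 kcal/mol: within the allowance; with nothing added the two barriers lie 0.2 kcal/mol apart; this step is itself among the 285 steps counted.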